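`[CH2:6]=[S+:9][O-:4].CC(=O)c1ccc([C:1]#[CH:2])cc1`

The question: what does this step make of its two molecules, and what do its numbers come to? The ring of atoms in which the bonds change has five members, C1, C2, C6, S9 and O4, and the step as drawn is `[CH2:6]=[S+:9][O-:4].CC(=O)c1ccc([C:1]#[CH:2])cc1>>CC(=O)c1ccc([C:1]2=[CH:2][CH2:6][S:9][O:4]2)cc1`. As drawn, from left to right, this step is a 1,3-dipolar cycloaddition of a sulfine (a thiocarbonyl oxide) to an alkyne.

One molecule, `[CH2:6]=[S+:9][O-:4]`, is the sulfine: a methylene carbon, C6, is doubly bonded to sulfur S9, which carries the formal positive charge, and the terminal oxygen O4 carries the formal negative charge. The other, `[CH:2]#[C:1]c1ccc(C(C)=O)cc1`, is a terminal alkyne, with C1 and C2 joined by a triple bond. C2 bears one hydrogen, and C1 bears a benzene ring with an acetyl group in the para position. The product, `CC(=O)c1ccc([C:1]2=[CH:2][CH2:6][S:9][O:4]2)cc1`, is one neutral molecule. Two bonds are new on its side: C6-C2 joins the methylene carbon to the hydrogen-bearing alkyne carbon, and O4-C1 joins the oxygen to the aryl-bearing alkyne carbon. No bond is gone altogether. C6-S9 drops to a single bond. C2-C1 is drawn triple on the left and double on the right. On the right, S9 and O4 carry no formal charge.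

A single level serves throughout, B3LYP-D3(BJ)/def2-SVP in the gas phase, for geometries and harmonic frequencies too; in this class two molecules become one; for both reaction energies the reactant side's energy is taken off the product side's: a difference between the separate, relaxed molecules of the two sides. The correction of this step is +4.7 kcal/mol: its reaction energy is -66.6 kcal/mol in electronic energy and -61.9 kcal/mol with zero-point energy. Every vibration keeps some energy even at absolute zero, its zero-point energy; one molecule made from two has more vibrations than the two had together. Over all 22,029 computed steps in which two molecules become one, whatever their class, none larger than 28 non-hydrogen atoms, the corrections centre on a median of +4.5 kcal/mol, with four in five between +3.4 kcal/mol and +5.6 kcal/mol; a step of an unknown class can go by this: add 4.5 kcal/mol to its electronic reaction energy, give or take 1.1 kcal/mol. That count is mostly of cycloadditions, though, and a whole class of any kind can lie outside its margin. +4.3 kcal/mol is the median correction of 679 counted steps of this one class; four in five of them lie from +3.8 kcal/mol to +4.8 kcal/mol; the step told here stands inside that range. The reaction energy with zero-point energy of a further step of this class is estimated by its electronic reaction energy plus 4.3 kcal/mol, the margin being 0.5 kcal/mol, as far as that range reaches from the median; it is the correction's spread that the margin measures: how accurate the reaction energy is at this level is another matter. Here the rule by the count of molecules yields -62.1 kcal/mol and the calculation -61.9 kcal/mol: a gap of 0.2 kcal/mol, inside that rule's margin of 1.1 kcal/mol. By the class's rule the estimate is -66.6 kcal/mol plus 4.3 kcal/mol, or -62.3 kcal/mol: a gap of 0.4 kcal/mol to the computed -61.9 kcal/mol, inside that rule's margin of 0.5 kcal/mol; the nearer estimate is the coarser one. A basis as small as def2-SVP describes oxidised sulfur poorly. With the geometries unchanged, a better level, ωB97M-V/def2-TZVP, gives this step an electronic reaction energy of -53.2 kcal/mol.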